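How high is the barrier of this step, when one saddle point seems to carry several numbers? Let us take it patiently, starting from the structures. Here is the reaction as drawn: `[N-:8]=[N+:1]=[O:7].C[C:2](C1CC1)=[CH2:5]>>C[C@@:2]1(C2CC2)[N:8]=[N:1][O:7][CH2:5]1`. In the alkene, C2 carries a methyl group and a cyclopropyl group, and C5 is a methylene end. In the other partner, N1 stands in the middle with a formal positive charge, N8 at one end with a formal negative charge, and O7 at the other end. Two bonds form, O7-C5 and N8-C2. C5-C2 drops to a single bond, O7-N1 drops to a single bond, and a ring of five atoms closes through C2, N8, N1, O7 and C5. The step drawn here, read from left to right, is a 1,3-dipolar cycloaddition of nitrous oxide to an alkene.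

What, then, is open? How high does the saddle point stand? How far does that height move from one kind of energy to the next? And from which starting point is it counted?

Take one convention to begin with: what follows is electronic energy at ωB97M-V/def2-TZVP on geometries from B3LYP-D3(BJ)/def2-SVP in the gas phase, with each barrier counted from the separated molecules, wherever nothing else is named. The calculation finds a 30.0 kcal/mol barrier in electronic energy above the separated molecules at ωB97M-V/def2-TZVP//B3LYP-D3(BJ)/def2-SVP in the gas phase for this step. With zero-point energy the step carries a 30.9 kcal/mol barrier in electronic energy with zero-point energy above the separated molecules at ωB97M-V/def2-TZVP//B3LYP-D3(BJ)/def2-SVP in the gas phase. Enthalpy puts the saddle point at a 30.1 kcal/mol barrier in enthalpy above the separated molecules at ωB97M-V/def2-TZVP//B3LYP-D3(BJ)/def2-SVP in the gas phase. Next comes a 41.8 kcal/mol barrier in free energy (harmonic, 1 atm) above the separated molecules at ωB97M-V/def2-TZVP//B3LYP-D3(BJ)/def2-SVP in the gas phase.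

The treatment of low modes after Grimme gives each vibration an entropy between that of a harmonic oscillator and that of a free rotor, the softer the vibration the closer to the rotor, while zero-point energy and enthalpy stay harmonic. Under that treatment the step carries a 42.1 kcal/mol barrier in free energy (low modes after Grimme, 1 atm) above the separated molecules at ωB97M-V/def2-TZVP//B3LYP-D3(BJ)/def2-SVP in the gas phase. A new standard state on the harmonic treatment brings a 40.0 kcal/mol barrier in free energy (harmonic, 1 M) above the separated molecules at ωB97M-V/def2-TZVP//B3LYP-D3(BJ)/def2-SVP in the gas phase. That standard state and the low-mode treatment in one calculation give a 40.2 kcal/mol barrier in free energy (low modes after Grimme, 1 M) above the separated molecules at ωB97M-V/def2-TZVP//B3LYP-D3(BJ)/def2-SVP in the gas phase.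

Every count so far began at the separated molecules. The two partners also form a complex, and that minimum is a second place to start. From the complex the step has a 33.2 kcal/mol barrier in electronic energy above the complex of the two partners at ωB97M-V/def2-TZVP//B3LYP-D3(BJ)/def2-SVP in the gas phase. The same starting point serves for a 35.5 kcal/mol barrier in free energy (low modes after Grimme, 1 M) above the complex of the two partners at ωB97M-V/def2-TZVP//B3LYP-D3(BJ)/def2-SVP in the gas phase. Counted from the complex of the two partners the barrier in electronic energy at B3LYP-D3(BJ)/def2-SVP in the gas phase is 4.3 kcal/mol higher than counted from the separated molecules. Keep basis-set superposition in mind: with a double-zeta basis, partners that sit close use each other's basis functions, so the complex and the saddle point both come out a few kcal/mol too low relative to the separated molecules.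

Where does the step lead? The step has a -8.9 kcal/mol reaction energy in electronic energy between the minima at the two ends of the path at ωB97M-V/def2-TZVP//B3LYP-D3(BJ)/def2-SVP in the gas phase. The same path has a -2.9 kcal/mol reaction energy in electronic energy between the minima at the two ends of the path at B3LYP-D3(BJ)/def2-SVP in the gas phase.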